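Here is what the forecaster had in front of it: `CO[C:1]1=[C:8](COC(C)=O)[CH2:6][S:2](=O)(=O)[CH2:9]1>>CO[C:1]([C:8](COC(C)=O)=[CH2:6])=[CH2:9].O=[S:2]=O`. The forecaster pictured the sulfur dioxide unit leaving the ring in a single concerted event.

The step drawn here, read from left to right, is a cheletropic loss of sulfur dioxide from a 3-sulfolene to a diene.

I read the drawing for myself now. The ring on the left has five atoms: S2, C6, C8, C1 and C9. S2 carries two oxygens. C1 carries the methoxy group. C8 carries the acetoxymethyl side chain. A double bond joins C1 and C8. On the right stand the open diene and sulfur dioxide. I can settle the bookkeeping from that alone. C6-S2 breaks. C9-S2 breaks. C6-C8 rises to a double bond. C1-C9 rises to a double bond. C8-C1 drops to a single bond. Those are my five changes, and I keep them in view.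

Now I follow the forecaster's reasoning, one step at a time. The forecaster thought both breaking bonds should lengthen in a roughly synchronous way. It assumed the acetoxymethyl chain would be a spectator. It judged that neither substituent should force the two bonds apart in length. It expected them to be close to equal, with C9-S2 perhaps slightly the longer, because that bond sits next to the carbon bearing the methoxy donor. The forecaster guessed one stretched length for each bond, starting from an ordinary carbon-sulfur single bond.

Next comes the height of the barrier. The forecaster reasoned from the unsubstituted parent ring. It expected the methoxy group to take something off the parent's barrier by delocalization.

Last comes the position of the saddle. The forecaster argued that forming gaseous sulfur dioxide and a conjugated diene should release energy and pull the saddle toward the reactant side. It also reasoned that both bonds would need to stretch well past their normal length. It concluded that the transition state should be central.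

That is everything on the forecaster's side. I turn to the calculation and take one question at a time.

What does the path look like? The path has a single stage. The saddle point carries a single imaginary frequency of 296i cm-1.

I go to the two breaking bonds. The optimised reactant has a C6-S2 distance of 1.83 Å at the reactant end of the path and a C9-S2 distance of 1.84 Å. I move to the saddle and take the bonds one at a time. For the bond to C6 I read a C6-S2 distance of 2.37 Å at the transition state. The forecast of 2.35 Å for C6-S2 was 0.02 Å too short, which counts as a hit. For the bond to C9 I read a C9-S2 distance of 2.09 Å. The forecast of 2.40 Å for C9-S2 was 0.31 Å too long.

How high is the climb? I need the terms of the energy before I answer. The level is ωB97M-V/def2-TZVP//B3LYP-D3(BJ)/def2-SVP in the gas phase and the energies are given in electronic energy, unless something else is named; a barrier is counted from the minimum at the reactant end of the path. The climb comes out as a 28.0 kcal/mol barrier in electronic energy above the minimum at the reactant end of the path at ωB97M-V/def2-TZVP//B3LYP-D3(BJ)/def2-SVP in the gas phase. The blind forecast of 33.0 kcal/mol for the barrier in electronic energy above the minimum at the reactant end of the path at ωB97M-V/def2-TZVP//B3LYP-D3(BJ)/def2-SVP in the gas phase was 5.0 kcal/mol too high.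

One question remains: how far has each bond come at the saddle? I need a measure for that. By bond order is meant the Wiberg bond order in the IAO basis, by charge the IAO charge, at B3LYP-D3(BJ)/def2-SVP. I begin with the ring's two bonds to sulfur, which show a bond order of 0.32 for C6-S2 at the transition state and a bond order of 0.50 for C9-S2. The carbon chain comes next, with a bond order of 1.39 for C6-C8, a bond order of 1.21 for C1-C9 and a bond order of 1.38 for C8-C1.

I check the atoms as well. Sulfur goes first, and I set S2 with a charge of 1.93 e at the reactant end of the path beside S2 with a charge of 1.55 e at the transition state. Now I take the two carbons that part from it. One pair is C6 with a charge of -0.44 e at the reactant end of the path and C6 with a charge of -0.28 e at the transition state. The other pair is C9 with a charge of -0.47 e at the reactant end of the path and C9 with a charge of -0.43 e at the transition state.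

Now I look at the motion over the saddle. In that mode, C6-S2 makes up 67% of the stretching of the two breaking bonds in the imaginary mode. The remainder belongs to the other bond: C9-S2 makes up 33% of the stretching of the two breaking bonds in the imaginary mode.

I finish with progress, bond by bond. C6-S2 has made 58% of its change in bond order at the transition state. C9-S2 has made 37% of its change in bond order. C6-S2 is further along than C9-S2 at the transition state. The two breaking bonds have made 47% of their change in bond order on average at the transition state. The blind forecast that the transition state would be central holds: this is a central transition state.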